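Let us begin with the frontier orbitals of the two molecules. Partner A is `[CH2:7]=[O+:6][O-:9]`, which bears O6, C7 and O9, and partner B is `COC(=O)CC[OH:3]`, which bears O3 and H3. Partner A brings the HOMO of partner A at -6.7 eV at B3LYP-D3(BJ)/def2-SVP and the LUMO of partner A at -2.6 eV at B3LYP-D3(BJ)/def2-SVP. Partner B brings the HOMO of partner B at -7.1 eV at B3LYP-D3(BJ)/def2-SVP and the LUMO of partner B at -0.2 eV at B3LYP-D3(BJ)/def2-SVP. Which pairing of filled and empty orbital lies closer? The gap from the HOMO of partner B to the LUMO of partner A at B3LYP-D3(BJ)/def2-SVP, 4.6 eV, is smaller than the gap from the HOMO of partner A to the LUMO of partner B at B3LYP-D3(BJ)/def2-SVP, 6.6 eV.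

Now look at the structures you have to work from. The step as drawn is `[CH2:7]=[O+:6][O-:9].COC(=O)CC[OH:3]>>COC(=O)CC[O:3][CH2:7][O:6][OH:9]`. As drawn, from left to right, this step is an addition of the O-H bond of a single water or alcohol molecule across a carbonyl oxide, computed in the gas phase.

What do you read off the labels? C7 is a methylene carbon bonded to O6, which carries the positive formal charge, and O6 is bonded to O9, which carries the negative one. In partner B, O3 bears H3 and stands on a two-carbon chain that leads to the ester group. Which bonds must change? C7-O3 and O9-H3 form, O3-H3 breaks, and C7-O6 drops to a single bond. How far has each of them come at the transition state, and how high is the climb to reach it?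

Take the geometry of the saddle point: the optimised structure has 2.04 Å for C7-O3 and 1.58 Å for O9-H3 and 1.04 Å for O3-H3 at the transition state. At the ends of the path, partner B brings an O3-H3 distance of 0.98 Å at the reactant end of the path, and the product has a C7-O3 distance of 1.39 Å at the product end of the path and an O9-H3 distance of 0.98 Å.

To measure progress you need a scale: the bond orders are of Wiberg's kind, in the IAO basis and the charges are IAO charges, at B3LYP-D3(BJ)/def2-SVP. On that scale, C7-O3 has covered 30% of the way to its product bond order at the transition state, and O9-H3 has covered 14% of the way to its product bond order. For the bond being broken, O3-H3 has covered 12% of the way to its product bond order. What about the two bonds to H3? Along the path O9-H3 and O3-H3 change together. Where does this place the saddle point? This is an early transition state, and along the path the bonds change in one stage.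

Which partner gives up charge on the way there? Partner B has given up 0.09 e of charge at the transition state, and partner A has taken up 0.09 e of charge at the transition state.

For the energies, note the convention: the level is ωB97M-V/def2-TZVP//B3LYP-D3(BJ)/def2-SVP in the gas phase, the energies are given in free energy (low modes after Grimme, 1 atm) and a barrier is counted from the separated molecules, unless something else is named. What does it cost to bend each partner into shape? The electronic distortion energy of partner A at B3LYP-D3(BJ)/def2-SVP in the gas phase, 11.6 kcal/mol, is larger than that of partner B, 9.4 kcal/mol. Once both are bent, the calculation finds an electronic interaction energy of -31.0 kcal/mol between the two distorted partners at the transition state at B3LYP-D3(BJ)/def2-SVP in the gas phase.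

How high is the climb, then? You are looking at a barrier of 6.4 kcal/mol at ωB97M-V/def2-TZVP//B3LYP-D3(BJ)/def2-SVP in the gas phase, in free energy (low modes after Grimme, 1 atm), above the separated molecules. And where does the step end? It ends with a -37.8 kcal/mol reaction energy at ωB97M-V/def2-TZVP//B3LYP-D3(BJ)/def2-SVP in the gas phase, in free energy (low modes after Grimme, 1 atm), between the separate, relaxed molecules of the two sides.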